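`C=C[N:4]=[N+:8]=[N-:1].CC[C:5](C)=[CH2:3]`

Let us draw the ring on the board before anything else. The reacting atoms form a ring of five: N4, N8 and N1 from the azide, C5 and C3 from the alkene. The azide is `C=C[N:4]=[N+:8]=[N-:1]`, a vinyl group on N4, then N8 carrying the formal positive charge, then the terminal N1 with the formal negative charge. The alkene is `CC[C:5](C)=[CH2:3]`, where C5 bears a methyl and an ethyl group and C3 is the methylene end. The product is `C=C[N:4]1[N:8]=[N:1][C@:5](C)(CC)[CH2:3]1`, a five-membered ring with three nitrogens in a row.

We read the changes off the drawings. N4-C3 forms, and N1-C5 forms. C3-C5, drawn double in the alkene, drops to a single bond in the ring. N4-N8, drawn double in the azide, drops to a single bond as well. So the substituted nitrogen meets the methylene carbon, and the terminal nitrogen meets the carbon that carries the two alkyl groups; that carbon becomes a stereocentre in the product.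

What do we want to know? How many stages does the path have? Where on it does the transition state lie? How high is the barrier? And where does each new bond reach the midpoint of its change?

Two conventions before we walk: the bond orders are of Wiberg's kind, in the IAO basis. And for the energies, the level is B3LYP-D3(BJ)/def2-SVP in the gas phase and the energies are given in electronic energy, unless something else is named; a barrier is counted from the complex of the two partners.

We start at the reactant end and look at the two gaps, nitrogen to carbon, on either side of the ring: at 4% of the stretch of the path in which the bonds change the electronic energy at B3LYP-D3(BJ)/def2-SVP in the gas phase is 11.4 kcal/mol above the complex of the two partners, with N4-C3 at 2.52 Å (bond order 0.06), N1-C5 at 2.62 Å (0.05).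

Next we ask about the shape of the whole route, and in the calculation the path has a single stage.

Now we go on toward the top and look for the saddle point itself. On our scale of bond change, the transition state comes at 43% of the stretch of the path in which the bonds change. In terms of progress, judged by how far the bond changes have come, the transition state is early.

How high is it there? The computed path has a barrier of 19.5 kcal/mol in electronic energy above the complex of the two partners at B3LYP-D3(BJ)/def2-SVP in the gas phase. A single-point energy on the same geometry yields a barrier of 25.0 kcal/mol in electronic energy above the complex of the two partners at ωB97M-V/def2-TZVP//B3LYP-D3(BJ)/def2-SVP in the gas phase.

Beyond the top we keep our eyes on the two new bonds, one at a time. For the bond at the methylene end, N4-C3 reaches half of its change at 57% of the stretch of the path in which the bonds change. For the bond at the substituted carbon, N1-C5 reaches half of its change at 54% of that stretch.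

What remains is the product end. There we look again at the same two distances and at the energy against our zero: at 96% of the stretch of the path in which the bonds change the electronic energy at B3LYP-D3(BJ)/def2-SVP in the gas phase is 11.1 kcal/mol below the complex of the two partners, with N4-C3 at 1.61 Å (bond order 0.90), N1-C5 at 1.59 Å (0.90).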